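`Fc1ccccc1C[S@@H+:5][SiH2-:7]`

S5 and Si7 are the reacting heavy atoms, and the drawing says what sits on each: `Fc1ccccc1C[S@@H+:5][SiH2-:7]>>Fc1ccccc1C[S:5][SiH3:7]`. The step drawn here, read from left to right, is a shift of a hydrogen from sulfur to silicon in the Lewis adduct of a silylene with a single thiol molecule, the second half of the insertion into the S-H bond, computed in the gas phase. Note to self, left side first. S5 is a sulfur with a formal positive charge: it bears H5, Si7 and a methylene carbon. That methylene links it to a benzene ring, and the ring has a fluorine on the carbon right next to the one holding the methylene. The labelled drawing also gives S5 a defined configuration. Si7 carries the formal negative charge, and besides its bond to S5 it has two hydrogens of its own. Filling in the lone pairs that go with these charges, S5 has one and Si7 has one. The opposite formal charges therefore stand on directly bonded atoms, and H5 starts on the positive one. As drawn, S5-H5 breaks and Si7-H5 forms. The product is neutral, with no formal charge on either atom: S5 is a sulfur with two lone pairs, holding the methylene and Si7, and Si7 bears three hydrogens, with H5 the new one. One level throughout, B3LYP-D3(BJ)/def2-SVP, geometries and harmonic frequencies included; 298.15 K, an ideal gas at 1 atm; in this class one molecule passes through the saddle point; each barrier is taken from the reactant at its lowest located minimum. From electronic to Gibbs free energy a barrier adds three changes: zero-point energy, thermal enthalpy, and entropy times minus the temperature. A barrier of 14.9 kcal/mol in free energy stands beside this step's electronic barrier of 17.1 kcal/mol: the correction is -2.2 kcal/mol. Over 141 counted steps of the class: a median correction of -2.2 kcal/mol, -2.8 kcal/mol to -1.7 kcal/mol for four in five; this step's correction lies inside that range. To estimate a further step of this class, take 2.2 kcal/mol off its electronic barrier and expect to be within 0.6 kcal/mol, as for at least four in five counted steps. Applied here the rule yields 14.9 kcal/mol, the calculation 14.9 kcal/mol; that leaves 0.0 kcal/mol, which is inside the margin.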